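Take first only what the drawing guarantees: `C/[CH:5]=[CH:4]/[CH:1]=[CH2:9].CO/[CH:2]=[CH:3]/C#N>>CO[C@H:2]1[CH2:9][CH:1]=[CH:4][C@H:5](C)[C@@H:3]1C#N`. On the diene, C5 carries a methyl group and C9 is a bare methylene end; on the alkene, C2 carries a methoxy group and C3 a cyano group. Two bonds form, C9-C2 and C5-C3. In the drawing C1-C4 rises to a double bond, while C9-C1, C4-C5 and C2-C3 each drop to a single bond. The second member is the diene `[CH2:9]=[CH:1]/[CH:4]=[CH:5]/Br`, which has a bromine atom in place of the methyl group. The alkene stays as it was. The one change sits directly on C5, an atom that gains a bond.

Before any number, what could be argued from the structures alone? The forecaster reasoned that the cyano group would make the alkene the electron-poor partner, and it thought the rate would hang on how readily the diene would donate electron density. It argued that the methyl group on C5 would push electron density into the diene and lower the barrier. It thought that the bromine atom would pull electron density out on balance and slow the addition slightly. It concluded that the methyl member would have the lower barrier, and it guessed a size for the gap.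

Unless something else is named, an energy here is an electronic energy at ωB97M-V/def2-TZVP on geometries from B3LYP-D3(BJ)/def2-SVP in the gas phase and a barrier is counted from the separated molecules. Each member's transition state is the endo one; the exo paths are not compared here. The blind forecast that the methyl member would have the lower barrier does not hold: the barrier in electronic energy above the separated molecules at ωB97M-V/def2-TZVP//B3LYP-D3(BJ)/def2-SVP in the gas phase for the bromo member, 24.6 kcal/mol, is lower than that for the methyl member, 26.2 kcal/mol. On the margin between the two members, the blind forecast of 2.0 kcal/mol for the gap by which the methyl member would lie below the other, both barriers taken in electronic energy above the separated molecules at ωB97M-V/def2-TZVP//B3LYP-D3(BJ)/def2-SVP in the gas phase, came out 3.6 kcal/mol too large.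

What is the bare difference between the two members? The barrier in electronic energy above the separated molecules at ωB97M-V/def2-TZVP//B3LYP-D3(BJ)/def2-SVP in the gas phase of the bromo member lies 1.6 kcal/mol below that of the methyl member. A second pair of barriers deserves a look: the barrier in electronic energy above the separated molecules at B3LYP-D3(BJ)/def2-SVP in the gas phase for the methyl member, 20.4 kcal/mol, is higher than that for the bromo member, 19.0 kcal/mol.

Next comes the structure at the saddle point. Its charges and bond progress need a convention: the bond orders are of Wiberg's kind, in the IAO basis and the charges are IAO charges, at B3LYP-D3(BJ)/def2-SVP. The methyl group or the bromine atom stands on C5. The bond to ask about now is C5-C3. How long is it at each saddle point? C5-C3 at the transition state of the bromo member, 2.23 Å, is shorter than that bond at the transition state of the methyl member, 2.30 Å. What about the other new bond, at the unsubstituted end of the diene? C9-C2 at the transition state of the methyl member, 2.12 Å, is shorter than that bond at the transition state of the bromo member, 2.20 Å. A sceptic also wants each member read on its own. C9-C2 at the transition state of the methyl member, 2.12 Å, is shorter than C5-C3, 2.30 Å. C9-C2 at the transition state of the bromo member, 2.20 Å, and C5-C3, 2.23 Å, are about the same, and C9-C2 and C5-C3 are about equally far along at the transition state of the bromo member. How far has each saddle point come along the path overall? The transition state is early in both members.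

The electrons remain to be checked. What sits on each reacting carbon? At the carbon that carries the group, the charge on C5 at the transition state of the methyl member, -0.07 e, is more positive than that at the transition state of the bromo member, -0.17 e. Its new partner needs the same check: the charge on C3 at the transition state of the bromo member, -0.21 e, is more positive than that at the transition state of the methyl member, -0.26 e. At the other end of the alkene, the charge on C2 at the transition state of the methyl member, 0.09 e, and that at the transition state of the bromo member, 0.09 e, are about the same. On the methylene end of the diene, the optimised structures show C9 with a charge of -0.28 e at the transition state of the methyl member and C9 with a charge of -0.30 e at the transition state of the bromo member.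

Where does the step end for each member? The reaction energy in electronic energy between the separate, relaxed molecules of the two sides at ωB97M-V/def2-TZVP//B3LYP-D3(BJ)/def2-SVP in the gas phase for the methyl member, -39.7 kcal/mol, and that for the bromo member, -40.2 kcal/mol, are about the same.

Does the C5-C3 distance at the transition state go along with the barrier in this pair?

In this pair the lower barrier in electronic energy above the separated molecules at ωB97M-V/def2-TZVP//B3LYP-D3(BJ)/def2-SVP in the gas phase goes with the shorter C5-C3 distance at the transition state.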